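What barrier does this step have in two kinds of calculation, and what should I allow for on a next step of its class?

Let us start with the groups on and next to the reacting atoms in `C/[N+:8]([CH2-:4])=[CH:6]\C#N.CN(C)[CH:5]=[CH2:1]>>CN(C)[C@H:5]1[CH2:4][N:8](C)[C@H:6](C#N)[CH2:1]1`. As drawn, from left to right, this step is a 1,3-dipolar cycloaddition of an azomethine ylide to an alkene.

Take the left-hand molecule, the azomethine ylide. Its nitrogen, N8, carries a formal positive charge and a methyl group, and it has a single bond to C4 and a double bond to C6. C4 is a methylene end with a formal negative charge, so the molecule as a whole is neutral. C6 bears one hydrogen and the cyano group. The other molecule, the alkene, has two carbons joined by its double bond. C1 is a methylene end with two hydrogens, and C5 bears one hydrogen and a dimethylamino group, whose nitrogen is bonded directly to C5. Neither alkene carbon carries a formal charge.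

Now the bonds. C6-C1 forms, and C4-C5 forms. C1-C5 drops to a single bond, and so does C6-N8. The labels fix the pairing: the ylide carbon with the cyano group joins the methylene end of the alkene, and the methylene end of the ylide joins the alkene carbon with the dimethylamino group.

The product holds a new five-membered ring made of C5, C4, N8, C6 and C1. N8 now bears no formal charge and keeps its methyl group. C6 keeps the cyano group, C5 keeps the dimethylamino group, and each of these two carbons is a stereocentre with a defined configuration as drawn.

Gas phase, electronic energies, barriers from the separated molecules; the geometries come from B3LYP-D3(BJ)/def2-SVP. The barrier of this step: 13.8 kcal/mol at B3LYP/def2-SVP; 4.9 kcal/mol at B3LYP-D3(BJ)/def2-SVP; the move, -8.9 kcal/mol. In its class, 61 steps computed alike, the same change comes to -9.1 kcal/mol in the median and to between -10.1 kcal/mol and -7.9 kcal/mol in eight of ten: this step lies inside that span. Add the class's median to a barrier at B3LYP/def2-SVP: in eight of ten or more of these steps the sum lay within 1.2 kcal/mol of the barrier at B3LYP-D3(BJ)/def2-SVP; on a next step of the class allow for as much. This step's own sum, 4.7 kcal/mol, misses its barrier at B3LYP-D3(BJ)/def2-SVP by 0.2 kcal/mol: within the allowance.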